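`O=[N+]([O-])/[CH:4]=[CH:9]\[CH:3]=[CH:7]/[CH:8]=[C:2]=O`

Read the groups at the reacting atoms straight off this drawing, and keep your eye on C2 and C4: `O=[N+]([O-])/[CH:4]=[CH:9]\[CH:3]=[CH:7]/[CH:8]=[C:2]=O>>O=[N+]([O-])[C@@H:4]1[C:2](=O)[CH:8]=[CH:7][CH:3]=[CH:9]1`. As drawn, from left to right, this step is a six-electron ring closure of a dienylketene to a cyclohexa-2,4-dienone. What sits on C4 in the reactant? A nitro group, bonded through its nitrogen, which is drawn with a positive formal charge beside an oxygen with a negative one; C4 also carries one hydrogen and is double-bonded to C9. And on C2? It carries no hydrogen, only the ketene oxygen on one side and C8 on the other, with a double bond to each. You are looking at an open chain of six carbons, running C2, C8, C7, C3, C9, C4, with the nitro group at one end and the ketene at the other. What is new on the product side? One bond: C2-C4 forms and closes the chain. Which bond is gone? None breaks. C2-C8 drops to a single bond, C7-C3 drops to a single bond, and C9-C4 drops to a single bond. C8-C7 rises to a double bond, and C3-C9 rises to a double bond. And the product? You now have a six-membered ring ketone. Its carbonyl carbon is C2, and next to it stands C4, a stereocentre drawn in one configuration, holding the nitro group and its hydrogen. The energies are electronic, in the gas phase; the two levels differ in how the energy is computed, not in the structures: the geometries are those of B3LYP-D3(BJ)/def2-SVP; reaction energies are differences between the minima at the two ends of the path. This step's reaction energy reads -23.1 kcal/mol at M06-2X/def2-TZVP and -26.0 kcal/mol at ωB97M-V/def2-TZVP, a shift of -2.9 kcal/mol. For this class (67 counted steps), the shift has a median of -2.0 kcal/mol, eight of ten from -2.4 kcal/mol to -1.8 kcal/mol; this step, one of those counted, lies under that span. On a further step of the class, its reaction energy at M06-2X/def2-TZVP less 2.0 kcal/mol stands for the one at ωB97M-V/def2-TZVP, with a margin of 0.4 kcal/mol (how far that span reaches from its median); what the margin covers is the shift's spread among the counted steps, not the error of either level. On this step: -23.1 kcal/mol less 2.0 kcal/mol gives -25.1 kcal/mol; the calculation at ωB97M-V/def2-TZVP has -26.0 kcal/mol; the difference, 0.9 kcal/mol, is outside the margin.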